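`CCC[S@:4]([CH2:8][C:2](C)=[CH2:7])=[N:9]C(C)=O`

Which bonds differ between the two sides of this step, and between which labelled atoms? Sulfur S4 carries a propyl group, nitrogen N9 carries an acetyl group, and C2, the middle atom of the allyl unit, carries a methyl group. The reaction as drawn is `CCC[S@:4]([CH2:8][C:2](C)=[CH2:7])=[N:9]C(C)=O>>CCC[S:4][N:9](C(C)=O)[CH2:7][C:2](C)=[CH2:8]`. As drawn, from left to right, this step is a [2,3] rearrangement of an allyl sulfilimine to an N-allyl sulfenamide. On the left stands the sulfilimine, drawn with neutral atoms throughout: S4 is bonded to the methylene carbon C8 and joined by a double bond to N9, while C2 is joined by a double bond to the terminal methylene carbon C7. The reacting atoms form a chain of five in this molecule, running N9, S4, C8, C2, C7. On the right stands its isomer, the sulfenamide, also drawn with neutral atoms. C7-N9 forms and C8-S4 breaks. C7-C2 drops to a single bond, and C2-C8 rises to a double bond. The sulfur-nitrogen link is drawn double on the left and single on the right. S4 is drawn with a defined configuration in the reactant and with two single bonds in the product. The allyl unit is bound through opposite ends on the two sides: through C8 to sulfur on the left, through C7 to nitrogen on the right. In this class one molecule becomes another; for both reaction energies the reactant side's energy is taken off the product side's: a difference between the reactant and the product, each at its lowest located minimum; the level is B3LYP-D3(BJ)/def2-SVP in the gas phase, for geometries and harmonic frequencies too. The correction of this step is +1.2 kcal/mol: its reaction energy is -27.2 kcal/mol in electronic energy and -26.0 kcal/mol with zero-point energy. With the count of molecules unchanged no vibration is won from free motion or lost to it; each vibration holds zero-point energy even at absolute zero, and the correction comes from how stiff the vibrations are on either side. Whatever the class, over 17,607 computed steps in which one molecule becomes another, the largest with 26 non-hydrogen atoms, the median correction is 0.0 kcal/mol, four in five from -0.9 kcal/mol to +1.9 kcal/mol; a step of an unknown class can go by the rule by the count of molecules: its electronic reaction energy alone, with a margin of 1.9 kcal/mol. Within the class, over 70 counted steps, the correction has its median at +1.1 kcal/mol; +0.6 kcal/mol to +1.3 kcal/mol holds four of five; this step's own correction lies inside that range. Knowing the class sharpens the estimate: add 1.1 kcal/mol to the electronic reaction energy of a further step to reach the one with zero-point energy, margin 0.5 kcal/mol, that range's farthest reach from its median, which covers at least four in five of the counted steps; both margins are on the correction between the two kinds of energy, neither on the level's own error. On this step the rule by the count of molecules adds nothing: -27.2 kcal/mol against -26.0 kcal/mol computed, 1.2 kcal/mol apart, inside the count's margin of 1.9 kcal/mol. The class's rule yields -27.2 kcal/mol plus 1.1 kcal/mol, that is -26.1 kcal/mol, and leaves 0.1 kcal/mol to the computed -26.0 kcal/mol: inside the class's margin of 0.5 kcal/mol; of the two the class's rule lands nearer. The def2-SVP basis is too small for the bonds of oxidised sulfur. B3LYP-D3(BJ)/def2-SVP puts this step's electronic reaction energy too low: on the same geometries ωB97M-V/def2-TZVP gives -20.0 kcal/mol.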